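`O=S(=O)(c1ccccc1)[N:5]=[N+:2]=[N-:4].FC(F)(F)[C:7]#[CH:1]`

As drawn, the phenylsulfonyl group is bonded to N5 at one end of the azide chain, and N4 at the other end carries no group. The trifluoromethyl group is bonded to C7 of the alkyne, and C1 carries hydrogen. The reaction reads `O=S(=O)(c1ccccc1)[N:5]=[N+:2]=[N-:4].FC(F)(F)[C:7]#[CH:1]>>O=S(=O)(c1ccccc1)[n:5]1[n:2][n:4][c:7](C(F)(F)F)[cH:1]1`.

As drawn, from left to right, this step is a 1,3-dipolar cycloaddition of an azide to an alkyne.

Two bonds form: N5-C1 and N4-C7. The product ring has five members, three nitrogens and two carbons, and the sulfonyl group stays on a ring nitrogen.

The forecaster reasoned that the sulfonyl group would drain electron density from the azide. It reasoned that the trifluoromethyl group would likewise withdraw electron density from the alkyne. The forecaster concluded that two electron-poor partners would pair poorly in their frontier orbitals, and that the barrier would exceed that of a simple alkyl azide with an electron-rich alkyne. For the whole step, the forecaster reasoned that a carbon-carbon pi bond and the weak azide pi bond would give way to two new sigma bonds and a triazole ring. It expected an exothermic step, and it thought the withdrawing groups would change this only slightly.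

What follows is electronic energy at ωB97M-V/def2-TZVP on geometries from B3LYP-D3(BJ)/def2-SVP in the gas phase wherever nothing else is named, with each barrier counted from the separated molecules.

The calculation finds a barrier in electronic energy above the separated molecules at ωB97M-V/def2-TZVP//B3LYP-D3(BJ)/def2-SVP in the gas phase that comes to 17.6 kcal/mol. The blind forecast of 21.0 kcal/mol for the barrier in electronic energy above the separated molecules at ωB97M-V/def2-TZVP//B3LYP-D3(BJ)/def2-SVP in the gas phase came out 3.4 kcal/mol too high.

The same saddle point can be quoted in other kinds of energy. The first correction yields a barrier in electronic energy with zero-point energy above the separated molecules at ωB97M-V/def2-TZVP//B3LYP-D3(BJ)/def2-SVP in the gas phase that comes to 18.3 kcal/mol. The enthalpy of activation is the difference in enthalpy between the transition state and its starting point, which is the electronic energy difference with zero-point energy, thermal motion and the pressure-volume term included. Next comes a barrier in enthalpy above the separated molecules at ωB97M-V/def2-TZVP//B3LYP-D3(BJ)/def2-SVP in the gas phase that comes to 18.0 kcal/mol. The step to free energy yields a barrier in free energy (harmonic, 1 atm) above the separated molecules at ωB97M-V/def2-TZVP//B3LYP-D3(BJ)/def2-SVP in the gas phase that comes to 30.1 kcal/mol. A different treatment of the low modes yields a barrier in free energy (low modes after Grimme, 1 atm) above the separated molecules at ωB97M-V/def2-TZVP//B3LYP-D3(BJ)/def2-SVP in the gas phase that comes to 31.4 kcal/mol. A change of standard state yields a barrier in free energy (harmonic, 1 M) above the separated molecules at ωB97M-V/def2-TZVP//B3LYP-D3(BJ)/def2-SVP in the gas phase that comes to 28.2 kcal/mol. Both choices at once give a barrier in free energy (low modes after Grimme, 1 M) above the separated molecules at ωB97M-V/def2-TZVP//B3LYP-D3(BJ)/def2-SVP in the gas phase that comes to 29.5 kcal/mol.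

All of these start the count from the separated molecules. The two partners also form a complex at the reactant end of the path, and that minimum is a starting point of its own. On this zero the saddle point shows a barrier in electronic energy above the complex of the two partners at ωB97M-V/def2-TZVP//B3LYP-D3(BJ)/def2-SVP in the gas phase that comes to 22.4 kcal/mol. Its free-energy counterpart is a barrier in free energy (harmonic, 1 M) above the complex of the two partners at ωB97M-V/def2-TZVP//B3LYP-D3(BJ)/def2-SVP in the gas phase that comes to 25.7 kcal/mol.

What remains is where the step leads. The step has a reaction energy in electronic energy between the separate, relaxed molecules of the two sides at ωB97M-V/def2-TZVP//B3LYP-D3(BJ)/def2-SVP in the gas phase that comes to -70.2 kcal/mol. The path has a reaction energy in electronic energy between the minima at the two ends of the path at ωB97M-V/def2-TZVP//B3LYP-D3(BJ)/def2-SVP in the gas phase that comes to -65.5 kcal/mol. The geometry method alone gives a reaction energy in electronic energy between the minima at the two ends of the path at B3LYP-D3(BJ)/def2-SVP in the gas phase that comes to -64.4 kcal/mol. For the energy of the whole step, the blind forecast of -55.0 kcal/mol for the reaction energy in electronic energy between the separate, relaxed molecules of the two sides at ωB97M-V/def2-TZVP//B3LYP-D3(BJ)/def2-SVP in the gas phase came out 15.2 kcal/mol too high.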